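What does the saddle point of this step look like? We write the step on the board: `CC[N+:8](=[CH2:1])[O-:4].C/[N:5]=[CH:2]/CC(F)F>>CC[N:8]1[CH2:1][C@H:2](CC(F)F)[N:5](C)[O:4]1`. As drawn, from left to right, this step is a 1,3-dipolar cycloaddition of a nitrone to an imine. This way round is computed here as a rival to the other one; whether partners of these two kinds take it in an experiment is not said here. Partner A is `[CH2:1]=[N+:8]([O-:4])CC`, which bears C1, O4 and N8, and partner B is `C/[N:5]=[CH:2]/CC(F)F`, which bears C2 and N5.

Let us read the drawing slowly. In partner A, N8 carries the formal positive charge and an ethyl group, C1 is a methylene end double-bonded to N8, and O4 carries the formal negative charge. In partner B, N5 bears a methyl group and is double-bonded to C2, and C2 bears one hydrogen and a two-carbon chain whose end carbon holds two fluorines. Two bonds form, C1-C2 and O4-N5, and they close a ring of five atoms: N8, C1, C2, N5 and O4. C1-N8 drops to a single bond, and so does C2-N5.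

How long are the two new contacts at the saddle point? The exo transition state has C1-C2 at 1.90 Å and O4-N5 at 2.21 Å at the transition state. We set beside these C1-C2 at 1.56 Å at the product end of the path and O4-N5 at 1.50 Å.

Now we turn from lengths to bond orders. Charges are IAO charges and bond orders are Wiberg bond orders in the IAO basis, at B3LYP-D3(BJ)/def2-SVP. Which of the two new bonds has come further? At the transition state, C1-C2 is further along than O4-N5, because the bond order of C1-C2 at the transition state, 0.55, is larger than that of O4-N5, 0.32. C1-C2 has made 57% of its change in bond order at the transition state, and O4-N5 has made 36% of its change in bond order. What of the two bonds drawn double? We find a bond order of 1.25 for C1-N8 and a bond order of 1.43 for C2-N5.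

Where between reactants and product does this structure lie? The two forming bonds have made 46% of their change in bond order on average, and the saddle point is central. How does the path run overall? Along the path the bonds change in one stage.

Which partner gives electrons on the way there? Partner A has given up 0.10 e of charge at the transition state, and partner B has taken up 0.10 e of charge at the transition state.

That leaves the energies, and we fix our convention for them on the board. The level is ωB97M-V/def2-TZVP//B3LYP-D3(BJ)/def2-SVP in the gas phase and the energies are given in enthalpy, unless something else is named; a barrier is counted from the separated molecules. How high is the climb? The calculation gives a barrier in enthalpy above the separated molecules at ωB97M-V/def2-TZVP//B3LYP-D3(BJ)/def2-SVP in the gas phase that comes to 22.1 kcal/mol. And where does the step end? The computed answer is a reaction energy of 1.7 kcal/mol in enthalpy between the separate, relaxed molecules of the two sides at ωB97M-V/def2-TZVP//B3LYP-D3(BJ)/def2-SVP in the gas phase.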